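Start with what you can read off the drawing. Here is one ketone, with its reacting atoms labelled: `CO[B:2](OC)[C:9](C)(C)[C:1](C(F)(F)F)=[O:7]`. B2 carries two methoxy groups and is bonded to C9. C9 carries two methyl groups and is joined to the carbonyl carbon C1, and C1 carries O7 and a trifluoromethyl group. The other ketone is `CC[C:1](=[O:7])[C:9](C)(C)[B:2](OC)OC`, with an ethyl group in that place on C1.

What happens to these molecules? Boron moves from carbon to oxygen, drawn here for the trifluoromethyl member: `CO[B:2](OC)[C:9](C)(C)[C:1](C(F)(F)F)=[O:7]>>CO[B:2](OC)[O:7][C:1](C(F)(F)F)=[C:9](C)C`. B2-O7 forms and B2-C9 breaks, while C9-C1 rises to a double bond and C1-O7 drops to a single bond. Where does the change sit? The varied group stands on C1, the atom bonded to both C9 and O7, the two atoms between which boron moves.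

What would you expect from the structures alone? The forecaster expected two effects to pull against each other. The forecaster reasoned that a trifluoromethyl group would make O7 a poorer donor toward boron. It reasoned too that this group would stabilise the enolate-like negative charge developing across C9, C1 and O7, and that it would destabilise the starting ketone. The forecaster concluded that the trifluoromethyl member would have the lower barrier, by a gap that the loss of oxygen basicity would partly offset.

The setting, unless another is named: electronic energy, ωB97M-V/def2-TZVP//B3LYP-D3(BJ)/def2-SVP, the gas phase; a barrier is measured from the reactant at its lowest located minimum. Now the direction. The blind forecast that the trifluoromethyl member would have the lower barrier does not hold: the barrier in electronic energy above the reactant at its lowest located minimum at ωB97M-V/def2-TZVP//B3LYP-D3(BJ)/def2-SVP in the gas phase for the trifluoromethyl member, 32.1 kcal/mol, is higher than that for the ethyl member, 25.2 kcal/mol. As for the size of the gap, the blind forecast of 2.0 kcal/mol for the gap by which the trifluoromethyl member would lie below the other, both barriers taken in electronic energy above the reactant at its lowest located minimum at ωB97M-V/def2-TZVP//B3LYP-D3(BJ)/def2-SVP in the gas phase, came out 8.9 kcal/mol too large. In the calculation, the barrier in electronic energy above the reactant at its lowest located minimum at ωB97M-V/def2-TZVP//B3LYP-D3(BJ)/def2-SVP in the gas phase of the trifluoromethyl member lies 6.9 kcal/mol above that of the ethyl member.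

What do the two transition states look like? O7 stands next to C1, and B2-O7 is the bond to ask about now. B2-O7 at the transition state of the ethyl member, 1.58 Å, is shorter than that bond at the transition state of the trifluoromethyl member, 1.63 Å. And the bond that breaks? B2-C9 at the transition state of the trifluoromethyl member, 1.90 Å, is longer than that bond at the transition state of the ethyl member, 1.86 Å.

Next, a convention: bond orders are Wiberg bond orders in the IAO basis, at B3LYP-D3(BJ)/def2-SVP. On that scale, the two members are about the same in the mean share of their change in bond order that the two forming and breaking bonds have made and the synchronicity, all at the transition state. Where along the path do you find the saddle point? The transition state is central in both members.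

Where does the step end? Compare the two products with their reactants: the reaction energy in electronic energy between the reactant and the product, each at its lowest located minimum at ωB97M-V/def2-TZVP//B3LYP-D3(BJ)/def2-SVP in the gas phase for the trifluoromethyl member, -19.8 kcal/mol, is lower than that for the ethyl member, -16.3 kcal/mol.

One last question: how far does the effect hang on the method? The barrier in electronic energy above the reactant at its lowest located minimum at B3LYP-D3(BJ)/def2-SVP in the gas phase for the trifluoromethyl member, 33.0 kcal/mol, is higher than that for the ethyl member, 26.5 kcal/mol.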